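`CCC(=O)C(C)(C)[c:7]1[n:1][s:4][c:9](=O)[o:3]1>>CCC(=O)C(C)(C)[C:7]#[N+:1][S-:4].O=[C:9]=[O:3]`

`CC(C)(CC#N)[c:7]1[n:1][s:4][c:9](=O)[o:3]1>>CC(C)(CC#N)[C:7]#[N+:1][S-:4].O=[C:9]=[O:3]`

Read from left to right, both reactions drawn here are of one class: each is a loss of carbon dioxide from a 1,3,4-oxathiazol-2-one to a nitrile sulfide.

One swap separates the two structures: the propanoyl member carries a propanoyl group where the cyanomethyl member carries a cyanomethyl group. Each molecule is built on a five-membered ring of two carbons, one nitrogen, one sulfur and one oxygen. Going round it, the order is C7, N1, S4, C9, O3, then back to C7. C9 also holds a carbonyl oxygen outside the ring. C7 holds the side chain, which starts at an unlabelled carbon bearing two methyl groups and the swapped group. In the propanoyl member, the ketone carbon of the group is bonded to that unlabelled carbon; in the cyanomethyl member, the methylene carbon is. The swapped group therefore sits neither on a reacting atom nor next to one: a single unlabelled carbon lies between it and C7. In both reactions, two ring bonds break, C7-O3 and S4-C9. C7-N1 rises to a triple bond, and C9-O3 rises to a double bond. The products are carbon dioxide, made of C9, O3 and the carbonyl oxygen, and a nitrile sulfide that keeps the side chain, drawn with a positive charge on N1 and a negative charge on S4.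

A barrier means, for both members, the height above the reactant at its lowest located minimum; at 1.0 kcal/mol or less a gap counts as too close to call; both media use one set of geometries, optimised in the gas phase; the kind of energy and the level stay the same throughout: electronic energy, at B3LYP-D3(BJ)/def2-SVP.

In the gas phase, the propanoyl member has a barrier of 31.9 kcal/mol and the cyanomethyl member one of 33.6 kcal/mol; the gap is 1.7 kcal/mol, and the lower barrier is the propanoyl member's.

The barriers in a conductor-like polarizable continuum model of toluene are 31.2 kcal/mol for the propanoyl member and 32.7 kcal/mol for the cyanomethyl member; the propanoyl member's is the lower by 1.5 kcal/mol.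

Set against the gas phase, the conductor-like model of toluene moves the propanoyl member's barrier by -0.7 kcal/mol and the cyanomethyl member's by -0.9 kcal/mol; the gap, the cyanomethyl member's barrier less the propanoyl member's, goes from +1.7 kcal/mol to +1.5 kcal/mol: a move of 0.2 kcal/mol.

Among 189 counted pairs that 157 reactions of the class form, by size, the median move is 0.5 kcal/mol for a barrier and 0.3 kcal/mol for a gap, and eight gaps of ten move by 0.6 kcal/mol or less; where the gap is called in the gas phase, in 73 pairs, the order holds in the conductor-like model of toluene in 63, turns in none and is too close to call in 10; this pair is one of those counted.

For a further pair of this class, take the gap in the gas phase as the estimate of the gap in the conductor-like model of toluene, usually to within 0.6 kcal/mol; the barriers themselves move somewhat further: 0.5 kcal/mol in the median against 0.3 kcal/mol, less than twice as far; how true the continuum model is lies outside these numbers.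

This pair's gap moves by 0.2 kcal/mol, within the allowance of 0.6 kcal/mol; the pair's order holds: the propanoyl member has the lower barrier in the gas phase and in the conductor-like model of toluene.

How often such an estimate holds was counted on some computed cases of the class; for further cases it may hold less often.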